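Let us start with what we can draw. On the board we have `C[C:7]#[N+:3][CH2-:9].C[C:5]#[C:8]c1c(F)c(F)c(F)c(F)c1F>>C[C:7]1=[N:3][CH2:9][C:8](c2c(F)c(F)c(F)c(F)c2F)=[C:5]1C`. C5 carries a methyl group, C8 carries the pentafluorophenyl ring, C7 carries a methyl group too, and C9 is a methylene end. In the other member the alkyne is `C[C:5]#[C:8]C(C)(C)C`: the same methyl group on C5, with a tert-butyl group on C8 in place of the ring. Nothing else differs between the two. Two bonds form: C9-C8 and C7-C5. The drawn product has a five-membered ring. The varied group thus sits directly on C8, an atom of a forming bond.

What might we make of that from the structures alone? The forecaster pictured the dipole as the electron-rich partner and, probably mistakenly, took C9 as its nucleophilic end, which in a simple nitrile ylide is usually the nitrile carbon, here C7. It reasoned that the pentafluorophenyl ring should pull electron density out of the triple bond and let developing charge spread over the ring. It thought that the flat ring could rotate out of the way of the incoming dipole. It argued that the tert-butyl group would make the alkyne a poorer partner and that its three methyl groups would press on the approach of C9 to C8. The forecaster concluded that the two effects would add and that the pentafluorophenyl member would have the lower barrier. It also guessed the size of the gap.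

Barriers are counted from the complex of the two partners; unless something else is named they are given in electronic energy, in the gas phase, at ωB97M-V/def2-TZVP//B3LYP-D3(BJ)/def2-SVP. On the direction of the effect, the blind forecast that the pentafluorophenyl member would have the lower barrier holds: the barrier in electronic energy above the complex of the two partners at ωB97M-V/def2-TZVP//B3LYP-D3(BJ)/def2-SVP in the gas phase for the tert-butyl member, 17.1 kcal/mol, is higher than that for the pentafluorophenyl member, 11.0 kcal/mol. The blind forecast of 5.0 kcal/mol for the gap by which the pentafluorophenyl member would lie below the other, both barriers taken in electronic energy above the complex of the two partners at ωB97M-V/def2-TZVP//B3LYP-D3(BJ)/def2-SVP in the gas phase, came out 1.1 kcal/mol too small, which counts as a hit. In the calculation, the barrier in electronic energy above the complex of the two partners at ωB97M-V/def2-TZVP//B3LYP-D3(BJ)/def2-SVP in the gas phase of the tert-butyl member lies 6.1 kcal/mol above that of the pentafluorophenyl member.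

Now we turn to the two transition states. The bond orders are of Wiberg's kind, in the IAO basis, at B3LYP-D3(BJ)/def2-SVP. The bond to ask about is C9-C8, on the carbon with the varied group, and then C7-C5. The two members are about the same in the mean share of their change in bond order that the two forming bonds have made, the share of its change in bond order that C7-C5 has made and the share of its change in bond order that C9-C8 has made, all at the transition state. We also note that the transition state is early in both members.

How evenly do the two bonds change? The synchronicity at the transition state of the tert-butyl member, 0.99, is larger than that at the transition state of the pentafluorophenyl member, 0.82. Looking at the tert-butyl member on its own, C7-C5 and C9-C8 are about equally far along at the transition state of the tert-butyl member.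

Where does the step end? The reaction energy in electronic energy between the minima at the two ends of the path at ωB97M-V/def2-TZVP//B3LYP-D3(BJ)/def2-SVP in the gas phase for the tert-butyl member, -87.6 kcal/mol, is higher than that for the pentafluorophenyl member, -92.6 kcal/mol.

Another pair of barriers goes on the board, and we leave the comparison to you. The pentafluorophenyl member has a barrier of 9.7 kcal/mol in electronic energy above the complex of the two partners at B3LYP-D3(BJ)/def2-SVP in the gas phase for the pentafluorophenyl member. The tert-butyl member has a barrier of 16.0 kcal/mol in electronic energy above the complex of the two partners at B3LYP-D3(BJ)/def2-SVP in the gas phase for the tert-butyl member.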